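Student: What changes in this step, atom by atom?

Tutor: Begin with the drawing and the groups at its reacting atoms: `C[S@:3](=[O:8])[CH2:9]/[CH:6]=[CH:7]/C1CC1>>C[S:3][O:8][C@@H:7](C1CC1)[CH:6]=[CH2:9]`. As drawn, from left to right, this step is a [2,3]-sigmatropic rearrangement of an allylic sulfoxide or selenoxide (the Mislow-Evans type). On the left, S3 is a stereocentre bearing a methyl group, O8 and the methylene carbon C9; C9 is joined to C6, and C6 is double-bonded to C7, which bears a cyclopropyl group and one hydrogen. The right side is an allylic sulfenate ester: S3 has only the methyl group and O8 as partners, and O8 is singly bound to C7. C7 is the stereocentre here, carrying O8, the cyclopropyl group, one hydrogen and a vinyl group made of C6 and C9, with C9 as its methylene end. The new bond is C7-O8. C9-S3 breaks. C6-C9 rises to a double bond, C7-C6 drops to a single bond, and S3-O8 drops to a single bond.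

One set of geometries, optimised at B3LYP-D3(BJ)/def2-SVP, serves both levels; the comparison is of electronic energies in the gas phase; a reaction energy is the difference between the reactant and the product, each at its lowest located minimum. The reaction energy of this step is -7.5 kcal/mol at B3LYP-D3(BJ)/def2-SVP, 2.1 kcal/mol at ωB97M-V/def2-TZVP; the shift is +9.6 kcal/mol; the two levels give the reaction energy opposite signs. Among the 139 steps counted for this class, shifts run from +2.1 kcal/mol to +10.7 kcal/mol in eight cases of ten, with a median of +8.8 kcal/mol; among those counted, this step lies inside that span. Given a further step of the class, add 8.8 kcal/mol to its reaction energy at B3LYP-D3(BJ)/def2-SVP to estimate the one at ωB97M-V/def2-TZVP, give or take 6.7 kcal/mol, as far as that span reaches from the median; it is the shift's spread that the margin measures: how near either level comes to the true value is another matter. Worked on this step, -7.5 kcal/mol plus 8.8 kcal/mol makes 1.3 kcal/mol; the calculation at ωB97M-V/def2-TZVP has 2.1 kcal/mol; 0.8 kcal/mol apart, inside the margin.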